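Question: how does the carbon group on the nitrogen of `C/C=[N+](\[O-])[C@H](C)O` move over to the neighbouring carbon to give `CC(O)C(C)N=O`, where on the path does the energy peak, and in what sequence do the two bonds to the moving carbon change?

Start at the reactant end, with every bond as drawn in `C/[CH:1]=[N+:2](\[O-:8])[C@H:4](C)O`. N2 carries a formal positive charge and has three partners. It is joined to C1 by a double bond, to O8 by a single bond, with O8 holding the formal negative charge, and to C4 by a single bond. C4 is a stereocentre that bears a methyl group, a hydroxyl group and one hydrogen. C1 bears a methyl group and one hydrogen.

Now the product, `C[CH:1]([N:2]=[O:8])[CH:4](C)O`. C4 keeps its methyl and hydroxyl groups but is attached to C1. N2 has two partners left, C1 and O8, and the formal charges are gone. Reading one drawing against the other, four bonds are involved. C4-C1 forms. C4-N2 breaks. C1-N2 drops to a single bond. N2-O8 rises to a double bond. The whole reaction is `C/[CH:1]=[N+:2](\[O-:8])[C@H:4](C)O>>C[CH:1]([N:2]=[O:8])[CH:4](C)O`. The moving carbon C4 passes from N2 to the adjacent atom C1, so the reacting atoms C1, N2 and C4 make up a ring of three atoms at the transition state.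

Three things are open. How does C4 stand between N2 and C1 as it travels? Where on the path is the transition state, and how high is it? Which of the two bonds to C4 changes ahead of the other?

Two conventions are needed to follow the path. As for bonding, bond orders are Wiberg bond orders in the IAO basis. As for energies, the level is B3LYP-D3(BJ)/def2-SVP in the gas phase and the energies are given in electronic energy, unless something else is named; a barrier is counted from the minimum at the reactant end of the path.

The place to look is C4 and its two distances, one to the nitrogen it is attached to in the reactant and one to the carbon it ends on. The calculation finds that at 23% of the stretch of the path in which the bonds change the electronic energy at B3LYP-D3(BJ)/def2-SVP in the gas phase is 43.9 kcal/mol above the minimum at the reactant end of the path, with C4-C1 at 2.41 Å (bond order 0.06), C4-N2 at 1.88 Å (0.56).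

Where is the top of the path? By the calculation, the transition state comes at 44% of the stretch of the path in which the bonds change. The climb to it comes out as a 53.7 kcal/mol barrier in electronic energy above the minimum at the reactant end of the path at B3LYP-D3(BJ)/def2-SVP in the gas phase. On the same geometries the calculation gives a 56.0 kcal/mol barrier in electronic energy above the minimum at the reactant end of the path at ωB97M-V/def2-TZVP//B3LYP-D3(BJ)/def2-SVP in the gas phase.

Next, look again at the same two contacts of C4, at a point beyond the transition state on the way to the product. The calculation finds that at 49% of the stretch of the path in which the bonds change the electronic energy at B3LYP-D3(BJ)/def2-SVP in the gas phase is 53.1 kcal/mol above the minimum at the reactant end of the path, with C4-C1 at 2.29 Å (bond order 0.36), C4-N2 at 2.16 Å (0.21).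

What remains is the sequence of the two bonds to the moving carbon. According to the calculation, along the path C4-N2 changes before C4-C1.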